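Which carbon of this alkyne bonds to which nitrogen of this azide, and how high is the barrier each way?

Let us begin with what you can read off the drawings, before any number comes in. The azide is `Clc1ccc([N:8]=[N+:2]=[N-:9])cc1`: the chlorophenyl ring is attached to N8, N2 stands in the middle of the chain, and N9 is the terminal nitrogen with nothing else on it. The alkyne is `CS[C:5]#[C:3]C`: C5 carries the methylthio group through its sulfur, C3 carries a methyl group, and the triple bond joins the two. So each alkyne carbon bears a group, and the two ends of the azide differ.

Now ask how the molecules can join. Each end of the azide must bond to one alkyne carbon, and there are two ways to pair them. Both give a five-membered ring of two carbons and three nitrogens. On the path named methylthio-bearing carbon at terminal nitrogen, N8-C3 and N9-C5 form, as drawn in `Clc1ccc([N:8]=[N+:2]=[N-:9])cc1.CS[C:5]#[C:3]C>>CS[c:5]1[n:9][n:2][n:8](-c2ccc(Cl)cc2)[c:3]1C`. Its product is `CS[c:5]1[n:9][n:2][n:8](-c2ccc(Cl)cc2)[c:3]1C`, with the methyl-bearing ring carbon attached to the nitrogen that holds the chlorophenyl ring. On the path named methylthio-bearing carbon at substituted nitrogen, N8-C5 and N9-C3 form, and the product is `CS[c:5]1[c:3](C)[n:9][n:2][n:8]1-c1ccc(Cl)cc1`, with the methylthio-bearing ring carbon attached to N8.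

What might one say from the structures alone? A forecast would start from the sulfur. The forecaster reasoned that the methylthio group would donate a lone pair into the triple bond. It reasoned that this donation would make C3 the nucleophilic carbon and leave C5 the more electrophilic end. The forecaster judged that a nucleophile would prefer to attack N9. The forecaster expected that the best match would pair C3 with N9 and C5 with N8. The forecaster thought that the methylthio-bearing carbon at substituted nitrogen path would have the lower barrier.

Here the level is ωB97M-V/def2-TZVP//B3LYP-D3(BJ)/def2-SVP in the gas phase, energies are told in electronic energy and a barrier is measured from the separated molecules, save where something else is named. The blind forecast that the methylthio-bearing carbon at substituted nitrogen path would have the lower barrier does not hold: the barrier in electronic energy above the separated molecules at ωB97M-V/def2-TZVP//B3LYP-D3(BJ)/def2-SVP in the gas phase on the methylthio-bearing carbon at terminal nitrogen path, 19.9 kcal/mol, and that on the methylthio-bearing carbon at substituted nitrogen path, 20.5 kcal/mol, are about the same.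

Comparing the two directly, the barrier in electronic energy above the separated molecules at ωB97M-V/def2-TZVP//B3LYP-D3(BJ)/def2-SVP in the gas phase of the methylthio-bearing carbon at substituted nitrogen path and that of the methylthio-bearing carbon at terminal nitrogen path lie 0.6 kcal/mol apart, which counts as about the same. The methylthio-bearing carbon at terminal nitrogen path and the methylthio-bearing carbon at substituted nitrogen path lie too close to name a winner.

What do the two transition states look like? For the bonds and charges, by bond order is meant the Wiberg bond order in the IAO basis, by charge the IAO charge, at B3LYP-D3(BJ)/def2-SVP. The transition state is early in both paths. Taking the forming bonds pair by pair, at the transition state of the methylthio-bearing carbon at terminal nitrogen path, N9-C5 and N8-C3 are about equally far along. For the other pairing, N9-C3 and N8-C5 are about equally far along at the transition state of the methylthio-bearing carbon at substituted nitrogen path. Set side by side, the two paths are about the same in the mean share of their change in bond order that the two forming bonds have made, the charge on N8 and the synchronicity, all at the transition state.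

Now read the charges atom by atom, and keep in mind that C5 is the carbon with sulfur on both paths and C3 the carbon with the methyl group. The calculation places a charge of -0.13 e on N9 at the transition state of the methylthio-bearing carbon at terminal nitrogen path, a charge of -0.23 e on C5 and a charge of -0.03 e on C3. Beside these stand a charge of -0.15 e on N9 at the transition state of the methylthio-bearing carbon at substituted nitrogen path, a charge of -0.20 e on C5 and a charge of -0.05 e on C3.

From each transition state the ring closes to its product. Between the starting molecules and the two rings, the reaction energy in electronic energy between the separate, relaxed molecules of the two sides at ωB97M-V/def2-TZVP//B3LYP-D3(BJ)/def2-SVP in the gas phase on the methylthio-bearing carbon at terminal nitrogen path, -70.1 kcal/mol, and that on the methylthio-bearing carbon at substituted nitrogen path, -70.2 kcal/mol, are about the same. The level used for the geometries has its own barriers: the barrier in electronic energy above the separated molecules at B3LYP-D3(BJ)/def2-SVP in the gas phase on the methylthio-bearing carbon at terminal nitrogen path, 14.4 kcal/mol, and that on the methylthio-bearing carbon at substituted nitrogen path, 14.2 kcal/mol, are about the same.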